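The question is which bonds change in the step `CN(C)C(=O)[C@]1(C)C[C@H:9]2[C:8](=O)[O:3][C@@H:5]1[CH:7]=[CH:2]2>>O=[C:8]=[O:3].CN(C)C(=O)[C@]1(C)C[CH:9]=[CH:2][CH:7]=[CH:5]1` and how high its barrier is.

The reactant `CN(C)C(=O)[C@]1(C)C[C@@H:9]2[CH:2]=[CH:7][C@H:5]1[O:3][C:8]2=O` is a bridged bicycle with two bridgehead carbons, C5 and C9, joined by three two-atom bridges. C5 bears the ring oxygen O3, one hydrogen and the alkene carbon C7, and its fourth neighbour is a quaternary carbon that carries a methyl group and the dimethylamide group. C9 bears the carbonyl carbon C8, one hydrogen and the alkene carbon C2, and its fourth neighbour is a methylene group, which links it to that quaternary carbon. One bridge is the lactone link of O3 and C8, with the carbonyl oxygen on C8; another is the alkene, C7 and C2; the remaining one holds the methylene group and the quaternary carbon. Any two bridges make a six-membered ring with the bridgeheads. The methyl and dimethylamide groups stand outside the reacting atoms, and no bond to them changes.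

The right-hand side of the reaction holds `O=[C:8]=[O:3]` and `CN(C)C(=O)[C@@]1(C)[CH:5]=[CH:7][CH:2]=[CH:9]C1`. The atoms O3 and C8, with the carbonyl oxygen, leave as carbon dioxide, and the carbocycle of C5, C7, C2, C9, the methylene group and the quaternary carbon stays behind. Two bonds must break: C9-C8 and C5-O3. O3-C8 rises to a double bond, which gives carbon dioxide its two double bonds. In the carbocycle, C2-C7 drops to a single bond, and C9-C2 and C7-C5 rise to double bonds. The reactant's one alkene gives way to the two conjugated alkenes of the carbocycle.

Energies are electronic, at B3LYP-D3(BJ)/def2-SVP; the barrier is counted from the minimum at the reactant end of the path; each number in a solvent rests on single points at the gas-phase geometries and is set against the gas phase; 0.5 kcal/mol or less counts as about the same. For this loss of carbon dioxide the calculation finds a barrier of 31.6 kcal/mol in the gas phase. With the conductor-like model, acetonitrile lowers the barrier by 1.7 kcal/mol; toluene lowers it by 0.8 kcal/mol. With SMD, acetonitrile lowers the barrier by 1.4 kcal/mol; toluene lowers it by 0.7 kcal/mol. For each solvent the two continuum models, the conductor-like one and SMD, give barriers within 0.5 kcal/mol of each other. By charge is meant the IAO charge. The labelled atoms as drawn are the bridgeheads C9 and C5, the carbonyl carbon C8, the ring oxygen O3 and the alkene carbons C7 and C2; at them C9-C8 and C5-O3 break, C9-C2, C7-C5 and O3-C8 rise to double bonds, and C2-C7 drops to a single bond. At the transition state the labelled atoms bear about as much charge, signs aside, as at the reactant end of the path. Of every 100 steps computed alike whose labelled atoms bear about as much charge, signs aside, at the transition state, acetonitrile in the conductor-like model lowers the barrier in 47, leaves it about the same in 35 and raises it in 18: this step is one of the 47 with the lower barrier; in SMD acetonitrile lowers this step's barrier. With the geometries unchanged, a better level, ωB97M-V/def2-TZVP, gives this step a gas-phase barrier of 39.1 kcal/mol.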